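A: Start with the drawings. The trifluoromethyl member is `F[C:9](F)(F)[S@+:2]([CH2-:1])[CH2:6][CH3:8]>>F[C:9](F)(F)[S:2][CH3:1].[CH2:6]=[CH2:8]`, and the 4-pyridyl member is `c1c[c:9]([S@@+:2]([CH2-:1])[CH2:6][CH3:8])ccn1>>c1c[c:9]([S:2][CH3:1])ccn1.[CH2:6]=[CH2:8]`. In both, C1 carries the negative formal charge and S2 the positive one, and S2 also bears the ethyl carbons C6 and C8. The group that varies stands directly on S2, joined through C9.

B: And what has to happen to the bonds?

A: H8 moves from C8 to C1. H8-C1 forms, H8-C8 breaks and C6-S2 breaks. Ethylene leaves, and S2 ends as a neutral sulfur that bears a methyl group and the varied group. The change therefore sits on an atom that loses a bond.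

B: What would someone guess from the structures alone?

A: The forecaster reasoned that the trifluoromethyl group would pull electron density hard out of S2. That pull should hold C1 tightly and make it a weaker base. The forecaster judged the hydrogen transfer to be the demanding part of the step. A 4-pyridyl ring should pull less on S2 and leave C1 the better base. The forecaster concluded that the 4-pyridyl member would have the lower barrier. It also guessed the size of the gap between the two.

B: The barriers?

A: Barriers are counted from the reactant at its lowest located minimum; unless something else is named they are given in electronic energy, in the gas phase, at ωB97M-V/def2-TZVP//B3LYP-D3(BJ)/def2-SVP. The blind forecast that the 4-pyridyl member would have the lower barrier holds: the barrier in electronic energy above the reactant at its lowest located minimum at ωB97M-V/def2-TZVP//B3LYP-D3(BJ)/def2-SVP in the gas phase for the 4-pyridyl member, 20.6 kcal/mol, is lower than that for the trifluoromethyl member, 21.9 kcal/mol. On the size of the gap, the blind forecast of 3.0 kcal/mol for the gap by which the 4-pyridyl member would lie below the other, both barriers taken in electronic energy above the reactant at its lowest located minimum at ωB97M-V/def2-TZVP//B3LYP-D3(BJ)/def2-SVP in the gas phase, came out 1.7 kcal/mol too large, which counts as a hit.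

B: Put directly, from one member to the other?

A: In the calculation, the barrier in electronic energy above the reactant at its lowest located minimum at ωB97M-V/def2-TZVP//B3LYP-D3(BJ)/def2-SVP in the gas phase of the 4-pyridyl member lies 1.3 kcal/mol below that of the trifluoromethyl member.

B: Now the transition states.

A: For these, by bond order is meant the Wiberg bond order in the IAO basis, at B3LYP-D3(BJ)/def2-SVP. The transition state is early in both members.

B: Begin at S2, where the group sits. What about C6-S2?

A: C6-S2 is further along than H8-C1 at the transition state of the trifluoromethyl member, and C6-S2 is further along than H8-C8 at the transition state of the trifluoromethyl member. C6-S2 is further along than H8-C1 at the transition state of the 4-pyridyl member, and at the transition state of the 4-pyridyl member, C6-S2 is further along than H8-C8.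

B: And the hydrogen on its way from C8 to C1?

A: For H8, H8-C1 at the transition state of the trifluoromethyl member, 1.69 Å, is longer than H8-C8, 1.22 Å, and H8-C8 and H8-C1 are about equally far along at the transition state of the trifluoromethyl member. Now H8 in the other member: H8-C8 at the transition state of the 4-pyridyl member, 1.22 Å, is shorter than H8-C1, 1.71 Å, and at the transition state of the 4-pyridyl member, H8-C8 and H8-C1 are about equally far along.

B: Set side by side, how do the two transition states compare?

A: The two members are about the same in the H8-C1 distance, the H8-C8 distance, the C6-S2 distance, the mean share of their change in bond order that the three forming and breaking bonds have made and the synchronicity, all at the transition state.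

B: Where does the step end?

A: The reaction energy in electronic energy between the separate, relaxed molecules of the two sides at ωB97M-V/def2-TZVP//B3LYP-D3(BJ)/def2-SVP in the gas phase for the trifluoromethyl member, -27.7 kcal/mol, and that for the 4-pyridyl member, -28.1 kcal/mol, are about the same.

B: And the barriers from the geometry optimisation itself?

A: There, the barrier in electronic energy above the reactant at its lowest located minimum at B3LYP-D3(BJ)/def2-SVP in the gas phase for the 4-pyridyl member, 11.2 kcal/mol, is lower than that for the trifluoromethyl member, 13.3 kcal/mol.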